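What can be read off the drawing before any number is asked for? The reactant `C/[C:3](=[N:9]\O[CH:4]=[CH2:8])[NH2:6]` has a methyl group and an amino group on C3. C3 is double-bonded to N9, and N9 carries an oxygen atom that bears the vinyl group made of C4 and C8. The amino nitrogen N6 holds the hydrogen H6.

Which bonds does each channel change? In both, C4-N9 forms, and a three-membered ring of N9, the oxygen atom and C4 stands in the product. The fork lies at C8. In channel 2, written `C/[C:3](=[N:9]\O[CH:4]=[CH2:8])[NH2:6]>>[H]/[N:6]=[C:3](\C)[N:9]1O[CH:4]1[CH3:8]`, C8-H6 forms and N6-H6 breaks, while C3-N6 rises to a double bond and C3-N9 and C4-C8 drop to single bonds. The reacting atoms make a ring of six at the saddle point. In channel 1, written `C/[C:3](N)=[N:9]\O[CH:4]=[CH2:8]>>C[C:3]1(N)[N:9]2O[CH:4]2[CH2:8]1`, C3-C8 forms, and the reacting atoms make a ring of four. Its product `CC1(N)CC2ON21` has a four-membered ring fused to the three-membered one.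

What would one say from the structures alone? The forecaster reasoned that channel 1 adds two double bonds across each other, which it thought to be disfavoured by orbital symmetry. It reasoned that the saddle point would have to anticipate two fused small rings. The forecaster thought that the groups on C3 could not offset this. For channel 2 the forecaster pictured an allowed cyclic array of six electrons, and it expected a product with only one small ring to ask for less. The forecaster expected that channel 2 would have the lower barrier by a clear margin.

Before any energy, what do the energies mean? Here energies are given in electronic energy at B3LYP-D3/TZVP in the gas phase, unless something else is named, and a barrier is counted from the reactant as the data set optimised it on its own. The energies are the RGD1 data set's own, at B3LYP-D3/TZVP; the set assigned each saddle point to its reaction with a trained classifier and reports no path followed from any of them at a DFT level; bond orders and charges are ours, at B3LYP-D3(BJ)/def2-SVP on the data set's geometries. On the ranking of the two: the blind forecast that channel 2 would have the lower barrier holds: the barrier in electronic energy at B3LYP-D3/TZVP in the gas phase (above the reactant as the data set optimised it on its own) on channel 2, 60.3 kcal/mol, is lower than that on channel 1, 77.9 kcal/mol. As for the size of the difference, the blind forecast of 14.0 kcal/mol for the gap by which channel 2 would lie below the other, both barriers taken in electronic energy at B3LYP-D3/TZVP in the gas phase (above the reactant as the data set optimised it on its own), came out 3.6 kcal/mol too small.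

How does that stand as a plain verdict? In the calculation channel 2 has the lower barrier of the two channels told here, and the barrier in electronic energy at B3LYP-D3/TZVP in the gas phase (above the reactant as the data set optimised it on its own) of channel 2 lies 17.6 kcal/mol below that of channel 1.

What do the two product sides add? The computed values say that the reaction energy in electronic energy at B3LYP-D3/TZVP in the gas phase (between the molecules of the two sides, each as the data set optimised it on its own) on channel 1, 26.1 kcal/mol, is higher than that on channel 2, 13.8 kcal/mol.

What has to be known next is the geometry of each saddle point. The optimised structure has lengths of 1.75 Å for C8-H6 and 1.56 Å for C4-N9 and 1.13 Å for N6-H6 at the transition state of channel 2. The other saddle point shows lengths of 2.24 Å for C3-C8 and 1.77 Å for C4-N9 at the transition state of channel 1.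

How far has each bond changed in these pictures? A convention is needed for that: the bond orders are of Wiberg's kind, in the IAO basis and the charges are IAO charges, at B3LYP-D3(BJ)/def2-SVP on the data set's geometries. For the hydrogen shift, at the transition state of channel 2, N6-H6 and C8-H6 are about equally far along, and at the transition state of channel 2, C8-H6 is less advanced than C4-N9. On the position of each saddle point, the transition state of channel 2 is central, and the transition state of channel 1 is early.

The one forming bond that both channels share is C4-N9. Side by side, C4-N9 at the transition state of channel 2, 1.56 Å, is shorter than that bond at the transition state of channel 1, 1.77 Å. Does the C4-N9 distance go along with the barrier here?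

In this pair the lower barrier in electronic energy at B3LYP-D3/TZVP in the gas phase goes with the shorter C4-N9 distance at the transition state.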